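Start with the groups beside the reacting atoms, which you can read straight from the drawing of this step: `C[O:7][CH:2](N)[CH:1](C)[C:5]#N>>C/[CH:1]=[CH:2]\N.C[O:7][C:5]#N`. The class of this step gathers steps that start from one molecule, drawn from two public data sets and recomputed alike, in each of which, as here, a carbon-oxygen bond forms, a carbon-carbon bond breaks, a carbon-oxygen bond breaks and a carbon-carbon single bond becomes a double bond. Membership goes by the changing bonds and by which of them share an atom, not by what else the molecule bears; the largest member has 10 non-hydrogen atoms. What does C2 carry in the reactant? It carries the methoxy oxygen O7, an amino group and one hydrogen. And its neighbour C1? That carbon carries a methyl group, one hydrogen and C5, the carbon of the cyano group. You have an open-chain nitrile here, with no formal charge on any atom and no ring in the drawing. Which bonds have to change? C1-C5 breaks, and the cyano group leaves C1. C2-O7 breaks, and the methoxy group leaves C2. O7-C5 forms, joining the two. At the saddle point the atoms C1, C2, O7 and C5 make up a ring of four atoms. What do you get out of it? Two molecules, where you began with one. C2-C1 rises to a double bond in `C/[CH:1]=[CH:2]\N`, with the amino group on C2 and the methyl group on C1, drawn cis. The second product, `COC#N`, is methyl cyanate, its cyano carbon now bearing the methoxy group. The geometries come from B3LYP-D3(BJ)/def2-SVP; the barriers, electronic energies in the gas phase, count from the minimum at the reactant end of the path. Between B3LYP-D3(BJ)/def2-SVP and ωB97M-V/def2-TZVP this step's barrier moves by +6.4 kcal/mol: from 56.7 kcal/mol to 63.1 kcal/mol. Among the 343 steps of its class computed alike the median move is +3.6 kcal/mol; between +0.9 kcal/mol and +6.6 kcal/mol lie eight of ten: this step lies inside that span. The rule to carry over to a next step of this class computed alike: barrier at B3LYP-D3(BJ)/def2-SVP plus the class's median gives the barrier at ωB97M-V/def2-TZVP, within 3.0 kcal/mol for eight of ten or more of the steps counted. If nothing is added, this step's barrier at B3LYP-D3(BJ)/def2-SVP is 6.4 kcal/mol off the one at ωB97M-V/def2-TZVP; once the median is added the distance is 2.8 kcal/mol (the sum: 60.3 kcal/mol): within the allowance. This step is itself among the 343 steps counted.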